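We begin with the bonds in this step: `[Pd:6]([C@@H:5](C(OC)=O)[CH2:3]c1ccccc1-c1nc(SC)nc(N)n1)([Br:4])<-[P:2](C1CCCCC1)(c1c(-c2c(OC)cccc2OC)cccc1)C1CCCCC1>>[PdH:6]<-1(<-[P:2](C2CCCCC2)(c2ccccc2-c2c(cccc2OC)OC)C2CCCCC2)([Br:4])<-[CH:5](=[CH:3]1c1c(cccc1)-c1nc(nc(n1)N)SC)C(OC)=O`. As drawn, Pd6-H3 forms, and C3-H3 breaks; C3 joins Pd6 as part of the bound alkene. What happens here is the loss of a beta hydrogen from a palladium alkyl to the metal. In the starting complex Pd6 bears a dimethoxybiphenylyl dicyclohexylphosphine and bromide. The neural network potential OrbMol v2 gave both energies and geometries. It is not drawn, but at the start H3 and C3 are already held by Pd6, an agostic contact. On Pd6, C5 lies opposite P2 at the start and the former H3 opposite Br4 at the end, and no rearranged form was computed. On the board we also mark the aryl group on C3, which carries a triazine ring at its ortho position, and the methyl ester on C5.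

The forecaster saw the drawing, the kind of step and a note on the starting form, and no number. It reasoned that the agostic contact had already paid for much of the approach, leaving H3 to pass from C3 to Pd6 while C5 and C3 rotated to hold the metal side-on as an alkene. It took the bromide opposite the agostic hydrogen as a help, a weak donor tolerating the strong pull of a new hydride, and it judged that C5 opposite P2 put two strong donors on one axis, weakening Pd6-C5 and easing the change from alkyl to alkene. It thought the aryl group on C3 weakened C3-H3 by stabilising positive character there and conjugating with the forming double bond, while the ester on C5 made the alkene a good acceptor of back-donation at some cost in donor strength at the alkyl carbon. It gave the ortho triazine some crowding and the phosphine little strain, neither adding much to the barrier. It therefore settled on a small barrier, an agostic bond being cleaved with little reorganisation. It placed the saddle fairly late in metal-hydrogen terms, with Pd6-H3 almost a full hydride bond and C3-H3 substantially stretched.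

Now we open the calculation. OrbMol v2 approximates ωB97M-V/def2-TZVPD; a small network taught at this level on similar steps corrected its electronic energies. Zero-point energy is missing from the electronic energies, while a hydrogen moves in this step. Gas-phase electronic energy is meant, measured from the first minimum. We find a saddle point 4.2 kcal/mol above the start. One initial conformer lies behind the barrier. On the barrier the forecaster gave 5.5 kcal/mol, which is 1.3 kcal/mol too high. The end minus the start is -0.7 kcal/mol, too little to call one the lower.

Where does the hydrogen sit at the saddle? At the transition state Pd6-H3 is 1.55 Å, in the product form 1.52 Å. On Pd6-H3 in the transition state the forecaster gave 1.62 Å, which is 0.07 Å too long. In the reactant form C3-H3 is 1.19 Å, at the saddle point 1.68 Å. The forecast of 1.50 Å for C3-H3 at the saddle ended up 0.18 Å too short.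

We turn to the carbon frame. Pd6-C3 is 2.33 Å in the reactant form and 2.25 Å in the transition structure. In the reactant form Pd6-C5 is 2.03 Å, at the transition state 2.13 Å, in the product form 2.29 Å. C5-C3 runs from 1.49 Å through 1.41 Å in the transition structure to 1.36 Å. Then we read the two ligands on the metal. Pd6-P2 is 2.36 Å in the reactant form, 2.30 Å in the transition structure and 2.24 Å in the product form. In the reactant form Pd6-Br4 is 2.45 Å, at the transition state 2.51 Å, in the product form 2.56 Å. At the end the two groups on the bound alkene stand on one side of the double bond.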